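Notes to self on the two ways out of one reactant. What the channels share: both begin at the same molecule, `C=C(C)/N=C/O`, an isopropenyl group on nitrogen, the nitrogen double-bonded to a carbon that carries one hydrogen and a hydroxyl group. Both also share the shape of the saddle point, where the reacting atoms form a ring of four atoms. What differs is which four atoms.

Channel 2, written out as `C=C(C)/N=[CH:1]/[OH:3]>>C=C(C)N=[C:1]=[O:3].[H][H]`. Read off the drawing: C1 carries H1, and O3 carries H3. C1-H1 breaks, O3-H3 breaks, and H3-H1 forms, giving dihydrogen beside `C=C(C)N=C=O`. The carbon skeleton is untouched.

Channel 1, written out as `C[C:6](/[N:4]=[CH:1]/O)=[CH2:10]>>C[C:6]1=[N:4][CH:1](O)[CH2:10]1`. No hydrogen changes its partner here. The methylene carbon C10 and the carbon C1 are joined, so C1-C10 forms and a four-membered ring appears in `C[C:6]1=[N:4][CH:1](O)[CH2:10]1`. In the drawing C6-C10 drops to a single bond, C6-N4 rises to a double bond, and C1-N4 drops to a single bond.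

Questions to keep open: how far has each changing bond come at its saddle point? Do the three bonds of channel 2 share the change evenly? How high is each barrier?

A definition before any percentages: by bond order is meant the Wiberg bond order in the IAO basis, at B3LYP-D3(BJ)/def2-SVP on the data set's geometries.

Channel 2 at its saddle point, taking the two breaking bonds as a pair: C1-H1 has made 62% of its change in bond order at the transition state of channel 2, and O3-H3 has made 64% of its change in bond order. Set side by side, at the transition state of channel 2, O3-H3 and C1-H1 are about equally far along. For the new bond between the hydrogens, H3-H1 has made 33% of its change in bond order at the transition state of channel 2. Against one of the breaking bonds, at the transition state of channel 2, H3-H1 is less advanced than C1-H1. As an overall measure, the three forming and breaking bonds have made 53% of their change in bond order on average at the transition state of channel 2, and the analysis assigns a synchronicity of 0.81 at the transition state of channel 2.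

Channel 1 at its saddle point, the ring-closing bond: C1-C10 has made 53% of its change in bond order at the transition state of channel 1.

On where the two saddle points sit between their sides: the transition state is central in both channels.

Now energies, convention noted once: barriers are counted from the reactant as the data set optimised it on its own; unless something else is named they are given in electronic energy, in the gas phase, at B3LYP-D3/TZVP. The energies are the RGD1 data set's own, at B3LYP-D3/TZVP; the set assigned each saddle point to its reaction with a trained classifier and reports no path followed from any of them at a DFT level; bond orders and charges are ours, at B3LYP-D3(BJ)/def2-SVP on the data set's geometries.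

Barriers, both channels in one line: from channel 1 to channel 2 the barrier in electronic energy at B3LYP-D3/TZVP in the gas phase (above the reactant as the data set optimised it on its own) goes up by 43.0 kcal/mol, from 32.9 kcal/mol to 75.9 kcal/mol. The verdict as computed: channel 1 has the lower barrier of the two channels told here.

What about the product sides, do they stand the same way round? On that point, the reaction energy in electronic energy at B3LYP-D3/TZVP in the gas phase (between the molecules of the two sides, each as the data set optimised it on its own) on channel 2, 5.0 kcal/mol, is lower than that on channel 1, 10.9 kcal/mol.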